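`c1ccc([N+:9](=[CH2:1])[O-:4])cc1.CC/[CH:5]=[CH:3]/C=O`

Question: with C1-C5 and O4-C3 to be made, and with C1-N9 and C5-C3 to drop to single bonds, what does the step `c1ccc([N+:9](=[CH2:1])[O-:4])cc1.CC/[CH:5]=[CH:3]/C=O>>CC[C@@H:5]1[CH2:1][N:9](c2ccccc2)[O:4][C@H:3]1C=O` do to its two molecules?

The step drawn here, read from left to right, is a 1,3-dipolar cycloaddition of a nitrone to an alkene.

The nitrone is built around C1, N9 and O4. C1 is a methylene end, carrying two hydrogens and joined by a double bond to N9. N9 carries the formal positive charge and a phenyl group, while O4, bonded to N9 alone, carries the formal negative charge. The alkene is an open-chain aldehyde of five carbons. Its double bond C5-C3 has one hydrogen on each carbon; C5 also bears an ethyl group and C3 a formyl group, and these two groups stand trans across the double bond as drawn.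

The product side holds one molecule with no formal charges. C1-C5 is a new bond, joining the methylene end of the nitrone to the carbon with the ethyl group. O4-C3 is a new bond, joining the nitrone oxygen to the carbon with the formyl group. No bond breaks outright. The new five-membered ring runs through C1, N9, O4, C3 and C5, and it holds three carbons, one nitrogen and one oxygen. C1 is now a ring methylene between N9 and C5. C5 and C3 are stereocentres, each drawn with a defined configuration.

A reaction energy is the difference between the separate, relaxed molecules of the two sides; both levels are run on one set of geometries, from B3LYP-D3(BJ)/def2-SVP; all energies are electronic energies in the gas phase. From B3LYP/def2-SVP to B3LYP-D3(BJ)/def2-SVP this step's reaction energy goes from -24.5 kcal/mol to -31.3 kcal/mol: the reaction energy shifts by -6.8 kcal/mol. Among the 482 steps counted for this class, the median shift is -7.4 kcal/mol, with eight of ten between -9.0 kcal/mol and -6.1 kcal/mol; among those counted, this step lies inside that span. On a further step of the class, the estimate of the reaction energy at B3LYP-D3(BJ)/def2-SVP is the value at B3LYP/def2-SVP less 7.4 kcal/mol, with a margin of 1.6 kcal/mol, that span's farthest reach from its median; that margin is on the change of level alone. Worked on this step, -24.5 kcal/mol less 7.4 kcal/mol makes -31.9 kcal/mol, against -31.3 kcal/mol at B3LYP-D3(BJ)/def2-SVP; 0.6 kcal/mol apart, inside the margin.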